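Begin at the reactant end of the path, where every bond still stands as drawn on the left of this scheme: `COc1ccc([N:6]=[N+:4]=[N-:5])cc1.FC(F)(F)[C:2]#[N:1]>>COc1ccc(-[n:6]2[n:4][n:5][n:1][c:2]2C(F)(F)F)cc1`.

As drawn, from left to right, this step is a 1,3-dipolar cycloaddition of an organic azide to a nitrile.

Take the left side with me. In the azide, N6 carries the benzene ring with its methoxy group, N4 stands in the middle of the nitrogen chain with a formal positive charge, and N5 at the end of the chain has a formal negative charge. In the other molecule, C2 carries the trifluoromethyl group and is joined to N1 by a triple bond.

Now turn to the right side. There N6 is bonded to C2 and N5 to N1, so the three nitrogens of the chain and the two atoms of the cyano group close up. The ring of the product has five atoms. You have two bonds that form, N6-C2 and N5-N1. N4-N5 and C2-N1 are links of the same ring.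

Two things are open, and we will take them as we come along the path: how high the barrier is, and where the transition state lies.

Before any energy, a word on the conventions: energies are given in electronic energy at B3LYP-D3(BJ)/def2-SVP in the gas phase, unless something else is named, and a barrier is counted from the complex of the two partners. Charges are IAO charges and bond orders are Wiberg bond orders in the IAO basis.

You know the atoms now, so follow them along the path. Put your eye on N6 with C2 and on N5 with N1. In the calculation, at 3% of the stretch of the path in which the bonds change the electronic energy at B3LYP-D3(BJ)/def2-SVP in the gas phase is 9.8 kcal/mol above the complex of the two partners, with N6-C2 at 2.32 Å (bond order 0.10), N5-N1 at 2.56 Å (0.05).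

How high is the barrier? The calculation answers with a barrier of 20.0 kcal/mol in electronic energy above the complex of the two partners at B3LYP-D3(BJ)/def2-SVP in the gas phase. Beside it stands a barrier of 23.1 kcal/mol in electronic energy above the complex of the two partners at ωB97M-V/def2-TZVP//B3LYP-D3(BJ)/def2-SVP in the gas phase.

And where does the transition state lie? The transition state lies at 43% of the stretch of the path in which the bonds change.

How far have the bond changes come there? Judged by how far the bond changes have come at the transition state, 29% on average (under 40% early, over 60% late), the transition state is early; the per cent of the stretch says where it lies on the way, which is another measure. The path runs in one stage.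

Look once more at N6-C2 and N5-N1. At 75% of the stretch of the path in which the bonds change the electronic energy at B3LYP-D3(BJ)/def2-SVP in the gas phase is 2.2 kcal/mol above the complex of the two partners, with N6-C2 at 1.52 Å (bond order 0.95), N5-N1 at 1.78 Å (0.83).

At 75% of that stretch the path is not yet at its end: the energy there lies 31.9 kcal/mol above the minimum at the product end of the path. The step has a reaction energy of -29.7 kcal/mol in electronic energy between the minima at the two ends of the path at B3LYP-D3(BJ)/def2-SVP in the gas phase.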